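`O=[N+]([O-])c1ccc([N:7]=[N+:1]=[N-:8])cc1.CN(C)[CH:3]=[CH2:6]`

Student: When this azide meets this alkene, which bonds change, where does the transition state lie, and how high is the barrier?

Tutor: Start with the ring of atoms in which the bonds change. At the transition state the reacting atoms form a ring of five atoms: N7, N1 and N8 from the azide, C3 and C6 from the alkene. Here is the reaction as drawn, with those labels on it: `O=[N+]([O-])c1ccc([N:7]=[N+:1]=[N-:8])cc1.CN(C)[CH:3]=[CH2:6]>>CN(C)[C@H:3]1[N:8]=[N:1][N:7](c2ccc([N+](=O)[O-])cc2)[CH2:6]1`. The step drawn here, read from left to right, is a 1,3-dipolar cycloaddition of an azide to an alkene.

Now read the two molecules slowly. In the azide, N7 carries the benzene ring, and that ring holds a nitro group para to N7. N1 is the middle nitrogen, with a formal positive charge, and N8 is the terminal nitrogen, with a formal negative charge. In the alkene, C3 carries the dimethylamino group and a hydrogen, and C6 is the methylene end.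

Then compare the two sides of the arrow. Two bonds form: N7-C6 joins the nitrogen bearing the benzene ring to the methylene end, and N8-C3 joins the terminal nitrogen to the carbon bearing the dimethylamino group. C6-C3 drops to a single bond, and N7-N1 drops to a single bond. Between N8 and N1 the drawing shows a double bond on both sides of the arrow. In the new ring, N7 still holds the benzene ring, C3 still holds the dimethylamino group, and N1 and N8 carry no formal charge.

Your other two questions need the path, and the path needs two conventions. By bond order is meant the Wiberg bond order in the IAO basis, by charge the IAO charge. The setting, unless another is named: electronic energy, B3LYP-D3(BJ)/def2-SVP, the gas phase, with a barrier measured from the complex of the two partners. Along the path the bonds change in one stage.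

Let us follow the path now, from the azide and the alkene towards the new ring. Look at the pairs N7 with C6 and N8 with C3. 3% into the stretch of the path in which the bonds change, the electronic energy at B3LYP-D3(BJ)/def2-SVP in the gas phase stands at 15.3 kcal/mol above the complex of the two partners; N7-C6 is 2.50 Å long (bond order 0.06), N8-C3 is 2.68 Å long (0.05).

Where does the transition state lie? 44% of the stretch of the path in which the bonds change lies before the transition state. The two forming bonds have made 36% of their change in bond order at the transition state, on average: by that measure (under 40% early, over 60% late) it is early; where it lies on the way, in per cent of the stretch, is another measure.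

Look again at N7 with C6 and N8 with C3. 44% into the stretch of the path in which the bonds change, the electronic energy at B3LYP-D3(BJ)/def2-SVP in the gas phase stands at 24.0 kcal/mol above the complex of the two partners; N7-C6 is 2.08 Å long (bond order 0.37), N8-C3 is 2.22 Å long (0.31). The path goes on beyond the point at 44% of that stretch: the energy there is still 40.4 kcal/mol above the minimum at the product end of the path. The step has a reaction energy of -16.4 kcal/mol at B3LYP-D3(BJ)/def2-SVP in the gas phase, in electronic energy, between the minima at the two ends of the path.

How high is the barrier? The climb comes out as a 24.0 kcal/mol barrier at B3LYP-D3(BJ)/def2-SVP in the gas phase, in electronic energy, above the complex of the two partners. Beside it stands a 28.9 kcal/mol barrier at ωB97M-V/def2-TZVP//B3LYP-D3(BJ)/def2-SVP in the gas phase, in electronic energy, above the complex of the two partners.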